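Look first at what sits on the reacting atoms in `C[C:9]#[N+:6][S-:7].C[C:4](C)=[CH:8]OC(F)(F)F>>C[C:9]1=[N:6][S:7][C@H:8](OC(F)(F)F)[C:4]1(C)C`. C4 carries two methyl groups, and C8 carries a hydrogen and the trifluoromethoxy group. C9 carries one methyl group and stands next to the positively charged N6, while S7 at the end of the chain bears the negative charge. Which bonds must change? C9-C4 forms and S7-C8 forms, while C4-C8 drops to a single bond and C9-N6 drops to a double bond. The product holds a ring of five atoms.

As drawn, from left to right, this step is a 1,3-dipolar cycloaddition of a nitrile sulfide to an alkene.

How high should the barrier be? The forecaster reasoned that the oxygen on C8 would push electron density toward C4. It reasoned that the trifluoromethyl group would temper that push. The forecaster expected the dipole to come in past the two methyl groups on C4, and that approach should add to the barrier. The forecaster thought a nitrile sulfide would sit high in energy and bend easily, and that should hold the barrier down. For the overall energy, the forecaster reasoned that the new sigma bonds and the loss of charge separation should release energy. It reasoned that the weak nitrogen-sulfur bond in the ring and the substituents would hold that back.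

So what do you quote as the barrier? The level is ωB97M-V/def2-TZVP//B3LYP-D3(BJ)/def2-SVP in the gas phase and the energies are given in electronic energy, unless something else is named; a barrier is counted from the separated molecules. For this step the calculation gives a 14.9 kcal/mol barrier in electronic energy above the separated molecules at ωB97M-V/def2-TZVP//B3LYP-D3(BJ)/def2-SVP in the gas phase. The blind forecast of 14.0 kcal/mol for the barrier in electronic energy above the separated molecules at ωB97M-V/def2-TZVP//B3LYP-D3(BJ)/def2-SVP in the gas phase came out 0.9 kcal/mol too low, which counts as a hit.

Now walk through the kinds of energy, one at a time. Next comes a 15.9 kcal/mol barrier in electronic energy with zero-point energy above the separated molecules at ωB97M-V/def2-TZVP//B3LYP-D3(BJ)/def2-SVP in the gas phase. The enthalpy of activation is the difference in enthalpy between the transition state and the starting molecules. For this step you get a 15.3 kcal/mol barrier in enthalpy above the separated molecules at ωB97M-V/def2-TZVP//B3LYP-D3(BJ)/def2-SVP in the gas phase. What does free energy say? You now face a 28.0 kcal/mol barrier in free energy (harmonic, 1 atm) above the separated molecules at ωB97M-V/def2-TZVP//B3LYP-D3(BJ)/def2-SVP in the gas phase. The treatment of the low modes brings a 28.6 kcal/mol barrier in free energy (low modes after Grimme, 1 atm) above the separated molecules at ωB97M-V/def2-TZVP//B3LYP-D3(BJ)/def2-SVP in the gas phase. And the standard state? Changing it brings a 26.1 kcal/mol barrier in free energy (harmonic, 1 M) above the separated molecules at ωB97M-V/def2-TZVP//B3LYP-D3(BJ)/def2-SVP in the gas phase. Apply both choices and you have a 26.7 kcal/mol barrier in free energy (low modes after Grimme, 1 M) above the separated molecules at ωB97M-V/def2-TZVP//B3LYP-D3(BJ)/def2-SVP in the gas phase.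

From where do you count? Everything so far starts at the separated molecules. Shift the starting point and the calculation finds a 21.8 kcal/mol barrier in electronic energy above the complex of the two partners at ωB97M-V/def2-TZVP//B3LYP-D3(BJ)/def2-SVP in the gas phase. Turn to free energy and you see a 25.5 kcal/mol barrier in free energy (harmonic, 1 atm) above the complex of the two partners at ωB97M-V/def2-TZVP//B3LYP-D3(BJ)/def2-SVP in the gas phase. Counted from the complex of the two partners the barrier in electronic energy at B3LYP-D3(BJ)/def2-SVP in the gas phase is 8.9 kcal/mol higher than counted from the separated molecules. Keep basis-set superposition in mind: with a double-zeta basis, partners that sit close use each other's basis functions, so the complex and the saddle point both come out a few kcal/mol too low relative to the separated molecules.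

Where does the step lead? The step has a reaction energy in electronic energy between the minima at the two ends of the path at ωB97M-V/def2-TZVP//B3LYP-D3(BJ)/def2-SVP in the gas phase that comes to -42.1 kcal/mol. It also shows a reaction energy in electronic energy between the minima at the two ends of the path at B3LYP-D3(BJ)/def2-SVP in the gas phase that comes to -31.6 kcal/mol. The two sides show a reaction energy in electronic energy between the separate, relaxed molecules of the two sides at ωB97M-V/def2-TZVP//B3LYP-D3(BJ)/def2-SVP in the gas phase that comes to -49.0 kcal/mol. The blind forecast of -48.0 kcal/mol for the reaction energy in electronic energy between the separate, relaxed molecules of the two sides at ωB97M-V/def2-TZVP//B3LYP-D3(BJ)/def2-SVP in the gas phase came out 1.0 kcal/mol too high, which counts as a hit.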